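What is the barrier of this step, and which number should I quote for it?

Let us read the drawing first: `C[N:5]=[N+:3]=[N-:1].CC(=O)N(C)[C:4](C)=[CH2:2]>>CC(=O)N(C)[C@@:4]1(C)[N:5](C)[N:3]=[N:1][CH2:2]1`. C4 carries a methyl group and an amide nitrogen, and that nitrogen bears a methyl group and an acetyl group. C2 is a methylene end. On the azide, N5 carries a methyl group and N1 is the free terminal nitrogen. Two bonds form, N5-C4 and N1-C2, and the product has a five-membered ring.

The step drawn here, read from left to right, is a 1,3-dipolar cycloaddition of an azide to an alkene.

From these structures one would expect the amide nitrogen to donate only weakly, since the acetyl carbonyl shares its lone pair. The forecaster reasoned that this nitrogen would still push electron density onto C2. It reasoned that C2 would reach for N1 and that N5 would close onto C4. That pairing should put the barrier below that of a plain alkene, though not by a great deal. The methyl groups at the forming N5-C4 bond should add some distortion cost. Trading two pi bonds for two sigma bonds should release energy. The lost conjugation on the amide nitrogen, the new quaternary carbon and the ring should moderate that release.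

Every number needs a convention, and here the level is ωB97M-V/def2-TZVP//B3LYP-D3(BJ)/def2-SVP in the gas phase, the energies are given in electronic energy and a barrier is counted from the separated molecules, unless something else is named. For this saddle point the calculation gives a barrier that comes to 22.9 kcal/mol in electronic energy above the separated molecules at ωB97M-V/def2-TZVP//B3LYP-D3(BJ)/def2-SVP in the gas phase. The blind forecast of 21.0 kcal/mol for the barrier in electronic energy above the separated molecules at ωB97M-V/def2-TZVP//B3LYP-D3(BJ)/def2-SVP in the gas phase was 1.9 kcal/mol too low, which counts as a hit.

The same saddle point carries other numbers, one for each kind of energy. The next step on the ladder brings a barrier that comes to 24.2 kcal/mol in electronic energy with zero-point energy above the separated molecules at ωB97M-V/def2-TZVP//B3LYP-D3(BJ)/def2-SVP in the gas phase. Then comes a barrier that comes to 23.5 kcal/mol in enthalpy above the separated molecules at ωB97M-V/def2-TZVP//B3LYP-D3(BJ)/def2-SVP in the gas phase. The free energy gives a barrier that comes to 36.4 kcal/mol in free energy (harmonic, 1 atm) above the separated molecules at ωB97M-V/def2-TZVP//B3LYP-D3(BJ)/def2-SVP in the gas phase.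

The treatment of low modes after Grimme gives each vibration an entropy between that of a harmonic oscillator and that of a free rotor, closer to the rotor the softer the vibration, while zero-point energy and enthalpy stay harmonic. That treatment yields a barrier that comes to 37.3 kcal/mol in free energy (low modes after Grimme, 1 atm) above the separated molecules at ωB97M-V/def2-TZVP//B3LYP-D3(BJ)/def2-SVP in the gas phase. The standard state is the next choice, and the harmonic route there reaches a barrier that comes to 34.5 kcal/mol in free energy (harmonic, 1 M) above the separated molecules at ωB97M-V/def2-TZVP//B3LYP-D3(BJ)/def2-SVP in the gas phase. The route after Grimme reaches a barrier that comes to 35.4 kcal/mol in free energy (low modes after Grimme, 1 M) above the separated molecules at ωB97M-V/def2-TZVP//B3LYP-D3(BJ)/def2-SVP in the gas phase.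

Now keep the geometries and change the level. On the geometries optimised at B3LYP-D3(BJ)/def2-SVP, the saddle point's and those of the minima on both sides, the barrier in electronic energy above the separated molecules in the gas phase comes to 15.9 kcal/mol at B3LYP-D3(BJ)/def2-SVP, 21.6 kcal/mol at M06-2X/6-311+G(d,p), 19.7 kcal/mol at PBE0-D3(BJ)/def2-TZVP, 20.7 kcal/mol at ωB97X-D/def2-SVP and 22.9 kcal/mol at ωB97M-V/def2-TZVP. Taken singly, from B3LYP-D3(BJ)/def2-SVP to M06-2X/6-311+G(d,p)//B3LYP-D3(BJ)/def2-SVP the barrier, counted from the separated molecules, rises by 5.7 kcal/mol; both barriers are in electronic energy in the gas phase. Likewise, from B3LYP-D3(BJ)/def2-SVP to PBE0-D3(BJ)/def2-TZVP//B3LYP-D3(BJ)/def2-SVP the barrier, counted from the separated molecules, rises by 3.8 kcal/mol; both barriers are in electronic energy in the gas phase. Finally, from B3LYP-D3(BJ)/def2-SVP to ωB97X-D/def2-SVP//B3LYP-D3(BJ)/def2-SVP the barrier, counted from the separated molecules, rises by 4.8 kcal/mol; both barriers are in electronic energy in the gas phase.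

Where does the step lead? The path ends with a -22.1 kcal/mol reaction energy in electronic energy between the minima at the two ends of the path at ωB97M-V/def2-TZVP//B3LYP-D3(BJ)/def2-SVP in the gas phase. The geometries' own level gives a -16.1 kcal/mol reaction energy in electronic energy between the minima at the two ends of the path at B3LYP-D3(BJ)/def2-SVP in the gas phase. The step also has a -30.0 kcal/mol reaction energy in electronic energy between the separate, relaxed molecules of the two sides at ωB97M-V/def2-TZVP//B3LYP-D3(BJ)/def2-SVP in the gas phase. The blind forecast of -24.0 kcal/mol for the reaction energy in electronic energy between the separate, relaxed molecules of the two sides at ωB97M-V/def2-TZVP//B3LYP-D3(BJ)/def2-SVP in the gas phase was 6.0 kcal/mol too high.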